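How far does a forecast made from the structures alone get with this ring that sheds two hydrogens?

Begin with what the forecaster could see, and what it could not. It could see the drawn structures, the bonds that change, the level, the medium and what was asked. It could see no number of the calculation. Here is the step as drawn: `COC(=O)CN1[CH2:5][CH:8]=[CH:3][CH2:7]1>>COC(=O)Cn1[cH:5][cH:8][cH:3][cH:7]1.[H][H]`.

As drawn, from left to right, this step is a loss of dihydrogen from a five-membered ring (a 1,4-elimination across the ring).

Read the reactant first. The ring holds five atoms: the nitrogen, C5, C8, C3 and C7. C5 and C7 are the saturated carbons beside the nitrogen, the double bond joins C8 and C3, and the nitrogen bears a methylene group that leads to the methyl ester. H5 sits on C5 and H7 sits on C7. Two carbon-hydrogen bonds break, H5-C5 and C7-H7, and one bond forms, H5-H7. In the drawn product, C5-C8 and C3-C7 gain double-bond character and C8-C3 drops to a single bond.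

The forecaster pictured the two hydrogens leaving as one event, with the electrons moving in a cyclic six-membered array. It thought that a stepwise radical loss of hydrogen would cost more than this cyclic route. The forecaster expected the two carbon-hydrogen bonds to be stretched at the saddle point. It also expected the distance between the hydrogens to have already contracted toward that of a free hydrogen molecule. The forecaster concluded that a cyclic array of this kind should give a roughly central saddle point. It guessed a figure for the barrier and for these lengths.

Now the calculation. The path crosses a saddle point with a single imaginary frequency of 1652i cm-1. The finished hydrogen molecule has H5-H7 measuring 0.76 Å at the product end of the path, and the saddle point has H5-H7 measuring 1.12 Å at the transition state. The forecast of 1.02 Å for H5-H7 was 0.10 Å too short, which counts as a hit.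

Next comes the carbon side, with C7-H7 measuring 1.11 Å at the reactant end of the path and then C7-H7 measuring 1.49 Å at the transition state. The forecast of 1.50 Å for C7-H7 was 0.01 Å too long, which counts as a hit. H5-C5 at the transition state, 1.49 Å, and C7-H7, 1.49 Å, are about the same.

How far have the bonds come at that point? Bond orders are Wiberg bond orders in the IAO basis and charges are IAO charges, at B3LYP-D3(BJ)/def2-SVP. The saddle point carries H5-H7 with a bond order of 0.39 at the transition state, beside H5-C5 with a bond order of 0.49 and C7-H7 with a bond order of 0.49. Inside the ring it has C5-C8 with a bond order of 1.21, C3-C7 with a bond order of 1.21 and C8-C3 with a bond order of 1.67. H5-H7 has made 39% of its change in bond order, and H5-C5 has made 47% of its change in bond order. H5-C5 and C7-H7 are about equally far along at the transition state. The three forming and breaking bonds have made 44% of their change in bond order on average at the transition state. The blind forecast that the transition state would be central holds: the saddle point is central. Along the path the bonds change in one stage, and along the path H5-C5 and C7-H7 change together.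

What happens to the departing hydrogens themselves? The reactant has a charge of 0.11 e on H5 at the reactant end of the path, and the saddle point has a charge of -0.02 e on H5 at the transition state. The partner atom goes the same way in the calculation, with a charge of 0.12 e on H7 at the reactant end of the path and then a charge of -0.01 e on H7 at the transition state.

Now the height of the path. The level is ωB97M-V/def2-TZVP//B3LYP-D3(BJ)/def2-SVP in the gas phase and the energies are given in free energy (low modes after Grimme, 1 atm), unless something else is named; a barrier is counted from the minimum at the reactant end of the path. For the overall step, the calculation has a reaction energy in free energy (low modes after Grimme, 1 atm) between the minima at the two ends of the path at ωB97M-V/def2-TZVP//B3LYP-D3(BJ)/def2-SVP in the gas phase that comes to -2.7 kcal/mol. The climb to the saddle point comes out as a 45.6 kcal/mol barrier in free energy (low modes after Grimme, 1 atm) above the minimum at the reactant end of the path at ωB97M-V/def2-TZVP//B3LYP-D3(BJ)/def2-SVP in the gas phase. The blind forecast of 41.0 kcal/mol for the barrier in free energy (low modes after Grimme, 1 atm) above the minimum at the reactant end of the path at ωB97M-V/def2-TZVP//B3LYP-D3(BJ)/def2-SVP in the gas phase was 4.6 kcal/mol too low.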